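For the step `C[C:6]#[N+:2][C-:5](F)[CH:1]=[CH2:3]>>C[C:6]1=[N:2][C:5](F)=[CH:1][CH2:3]1`, how high is the barrier at each of two levels of theory, does the difference between them go with that of its class, and what is to be allowed for on a next step of the class?

In the reactant a methyl group sits on C6, a fluorine atom and a vinyl group sit on C5, and N2 stands between these two carbons. The step drawn here, read from left to right, is a 1,5-electrocyclisation of a C-vinyl nitrile ylide. The vinyl group consists of C1, which bears one hydrogen, and C3, a methylene end, with a double bond between them. The atoms C6, N2, C5, C1 and C3 make up an open chain of five atoms. As drawn, a triple bond joins C6 to N2, N2 carries a formal positive charge and C5 a formal negative charge, so the reactant is neutral overall, with the two charges on neighbouring atoms. C6 and C3 stand at the two ends of the chain. The new bond is C6-C3, which forms between these ends. C1-C3 drops to a single bond, and C5-C1 rises to a double bond in the same step. N2 and C5 are drawn joined by a single bond on both sides of the arrow. No hydrogen changes its place.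

The product `C[C:6]1=[N:2][C:5](F)=[CH:1][CH2:3]1` is a neutral five-membered ring, closed by the new bond. In it C6 bears the methyl group and a double bond to N2, C5 bears the fluorine atom and the double bond to C1, and C3 is a ring methylene group between C1 and C6.

Gas phase, electronic energies, barriers from the reactant at its lowest located minimum; the geometries come from B3LYP-D3(BJ)/def2-SVP. This step's barrier reads 11.4 kcal/mol at M06-2X/def2-TZVP and 8.7 kcal/mol at ωB97M-V/def2-TZVP, a move by -2.7 kcal/mol. In its class, 39 steps computed alike, the same change comes to -2.8 kcal/mol in the median and to between -3.2 kcal/mol and -2.6 kcal/mol in eight of ten: this step lies inside that span. Add the class's median to a barrier at M06-2X/def2-TZVP: in eight of ten or more of these steps the sum lay within 0.4 kcal/mol of the barrier at ωB97M-V/def2-TZVP; on a next step of the class allow for as much. For this step the sum is 8.6 kcal/mol and the barrier at ωB97M-V/def2-TZVP 8.7 kcal/mol: 0.1 kcal/mol apart, within the allowance; without the median added the miss is 2.7 kcal/mol; this step is one of the 39 steps counted.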